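Which bonds change in the step `Cl[C:4]#[CH:2].C[S:1][OH:3]>>C[S@@:1]([C:4](Cl)=[CH2:2])=[O:3]`, and what barrier does it have? In the alkyne `[CH:2]#[C:4]Cl`, C4 bears the chlorine, C2 bears one hydrogen, and a triple bond joins the two carbons. In the sulfenic acid `C[S:1][OH:3]`, S1 bears a methyl group and is bonded to O3, and O3 carries H3. The step drawn here, read from left to right, is a syn addition of a sulfenic acid to an alkyne over five centres, giving the vinyl sulfoxide. The five centres are S1, O3, H3, C2 and C4. The O3-H3 bond breaks and the C2-H3 bond forms. In the same step the new bond C4-S1 forms, and C2-C4 drops to a double bond. The product has a methylene end at C2, with the former H3 as one of its two hydrogens, and C4 now bears the chlorine and S1. S1 now has three neighbours, the methyl carbon, C4 and O3, and its bond to O3 is drawn double. The two barriers are taken from the separated molecules; one level serves throughout, B3LYP-D3(BJ)/def2-SVP, for geometries and harmonic frequencies too; free energies are for ideal gases at 1 atm each, 298.15 K; in this class two molecules meet at the saddle point. To the electronic barrier are added the changes in zero-point energy and thermal enthalpy and the entropy term, which is minus the temperature times the change in entropy. This step shows 4.4 kcal/mol as electronic barrier and 14.5 kcal/mol in free energy, hence a correction of +10.1 kcal/mol. +11.6 kcal/mol is the entropy term by itself: where two molecules moved and turned freely, one unit does so at the saddle point, and the rest has become vibration. The median of the corrections over 338 counted steps of this class is +10.7 kcal/mol; between +9.4 kcal/mol and +12.2 kcal/mol lie four of five; the step told here lies inside that range. A margin of 1.5 kcal/mol around the electronic barrier plus 10.7 kcal/mol took in at least four in five of these steps: keep it for a further step. The rule's answer for this step is 15.1 kcal/mol, the calculated barrier 14.5 kcal/mol; they part by 0.6 kcal/mol: inside the margin.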